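`C[C:5]1=[C:7](F)[C:2](=[O:1])[C:8](=[O:3])[O:6]1`

Both reactions start from the same kind of five-membered ring, with one ring oxygen, a methyl group on the carbon beside that oxygen and two neighbouring carbonyl groups, and both lose carbon monoxide from it. In each, O6-C8 and C8-C2 break, and C8 leaves with O3. What remains is an open chain: O6-C5 rises to a double bond, C2-C7 rises to a double bond and C7-C5 drops to a single bond, while in the departing carbon monoxide C8-O3 rises to a triple bond. For the fluoro member the whole step reads `C[C:5]1=[C:7](F)[C:2](=[O:1])[C:8](=[O:3])[O:6]1>>C[C:5]([C:7](F)=[C:2]=[O:1])=[O:6].[C-:8]#[O+:3]`.

The fluoro member starts from `C[C:5]1=[C:7](F)[C:2](=[O:1])[C:8](=[O:3])[O:6]1`, the trifluoromethyl member from `C[C:5]1=[C:7](C(F)(F)F)[C:2](=[O:1])[C:8](=[O:3])[O:6]1`, and the two differ in the group on C7 alone. No bond to C7 forms or breaks. C7 stands beside C2, which loses its bond to C8, and it touches neither end of O6-C8.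

How high does the barrier stand in each member? What happens at C8-C2, the breaking bond beside the change, and what at O6-C8? Where does each reaction end?

Unless something else is named, an energy here is an electronic energy at ωB97M-V/def2-TZVP on geometries from B3LYP-D3(BJ)/def2-SVP in the gas phase, and a barrier is counted from the reactant at its lowest located minimum. In the calculation, going from the trifluoromethyl member to the fluoro member raises the barrier in electronic energy above the reactant at its lowest located minimum at ωB97M-V/def2-TZVP//B3LYP-D3(BJ)/def2-SVP in the gas phase by 3.0 kcal/mol, from 27.7 kcal/mol to 30.7 kcal/mol.

For the transition states of both members, the charges are IAO charges and the bond orders are of Wiberg's kind, in the IAO basis, at B3LYP-D3(BJ)/def2-SVP. C8-C2, the bond beside the change, is the place to begin. In the computed structures, C8-C2 at the transition state of the fluoro member, 2.19 Å, is longer than that bond at the transition state of the trifluoromethyl member, 2.15 Å. At the two ends of that bond, the charge on C2 at the transition state of the trifluoromethyl member, 0.45 e, is more positive than that at the transition state of the fluoro member, 0.41 e, and the charge on C8 at the transition state of the trifluoromethyl member, 0.25 e, and that at the transition state of the fluoro member, 0.25 e, are about the same.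

The other breaking bond is O6-C8, the link from C8 to the ring oxygen. Its computed distances are the next contrast: O6-C8 at the transition state of the fluoro member, 2.22 Å, is longer than that bond at the transition state of the trifluoromethyl member, 2.13 Å. Within the fluoro member, how do the two breaking bonds stand against each other? O6-C8 is further along than C8-C2 at the transition state of the fluoro member. Along the path, the transition state is late in both members.

Beyond the transition state lie the separated products. The reaction energy in electronic energy between the separate, relaxed molecules of the two sides at ωB97M-V/def2-TZVP//B3LYP-D3(BJ)/def2-SVP in the gas phase for the fluoro member, 21.6 kcal/mol, is higher than that for the trifluoromethyl member, 13.9 kcal/mol.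

Does the barrier go along with the O6-C8 distance at the transition state?

In this pair the lower barrier in electronic energy above the reactant at its lowest located minimum at ωB97M-V/def2-TZVP//B3LYP-D3(BJ)/def2-SVP in the gas phase goes with the shorter O6-C8 distance at the transition state.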